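Of the new carbon-carbon bonds in this step, which is the shorter at the saddle point: the one on the alkene carbon carrying the quinoline, or the one on the alkene carbon carrying the carbonyl group?

Note to self, start with the drawing: `[CH:2](/c1c2c(ccc(S(=O)(c3ccc(OC)cc3)=O)n2)ccc1)=[CH:5]\C(NO)=O.[CH:3]1=[CH:1]C[CH:7]=[CH:6]1>>c12nc(ccc1cccc2[C@H:2]1[C@@H:1]2[CH:3]=[CH:6][C@H:7]([C@@H:5]1C(=O)NO)C2)S(=O)(=O)c1ccc(OC)cc1`

The reaction is a Diels-Alder reaction.

Reading the labels carefully: in the substrate, C2-C5 is the alkene double bond. In the cyclopentadiene, C1-C3 and C6-C7 are the ring double bonds, C3-C6 is the single bond joining them, and a methylene carbon links C1 and C7. In the product, C2-C1 and C5-C7 form. C2-C5, C1-C3 and C6-C7 each drop to a single bond, and C3-C6 turns into a double bond. The methylene carbon now bridges C1 and C7. No bond breaks.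

Now the neighbours. C2 bears a hydrogen and the quinoline, attached through the ring carbon next to the fusion carbon that holds the ring nitrogen. The quinoline also carries a sulfonyl group on the carbon beside its nitrogen, and that sulfonyl group holds a methoxyphenyl ring. C5 bears a hydrogen and the carbonyl carbon of the hydroxamic acid group. The two alkene carbons therefore carry different groups, while C1 and C7 are equivalent in the cyclopentadiene. Does that difference appear in the forming bonds? Which molecule gives up charge? What is the barrier, and what is the overall energy change? A neural network potential named OrbMol v2 yielded energies and geometries. The potential was built to copy ωB97M-V/def2-TZVPD. A small network trained on similar steps at the potential's target DFT level corrected both geometries and energies.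

Lengths come next. C2-C1 in the transition state, 2.12 Å, is shorter than C5-C7, 2.29 Å. C2 is the quinoline-bearing carbon of that bond.

Bond orders need a definition, for my later self: GFN2-xTB yielded charges and Wiberg bond orders. The new bonds have a bond order of 0.36 for C2-C1 at the saddle and a bond order of 0.28 for C5-C7. The alkene bond has a bond order of 1.41 for C2-C5. Around the cyclopentadiene ring there are a bond order of 1.44 for C1-C3, a bond order of 1.40 for C3-C6 and a bond order of 1.48 for C6-C7.

On the direction of charge, the cyclopentadiene has given up electron density at the transition state, and the substrate has taken up electron density at the saddle point.

On to the energies. The zero is the separated molecules, with gas-phase electronic energy. The computation yields a barrier that comes to 11.9 kcal/mol. For the overall balance of the step, there is an energy of reaction of -26.5 kcal/mol between the isolated, relaxed molecules of the two sides. A single starting conformer underlies the barrier. The carbonyl group on the alkene lies under the diene (endo), and the other approach is not told here.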